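`c1ccc([C:4]2=[CH:10][CH2:3][CH2:12][CH:13]=[CH:8]2)nc1.Cl[C:1]#[CH:2]`

Bonds H3-C2, H12-C1, H3-C3 and C12-H12 are the ones to be made and broken in `c1ccc([C:4]2=[CH:10][CH2:3][CH2:12][CH:13]=[CH:8]2)nc1.Cl[C:1]#[CH:2]>>c1ccc(-[c:4]2[cH:8][cH:13][cH:12][cH:3][cH:10]2)nc1.Cl[CH:1]=[CH2:2]`.

As drawn, from left to right, this step is a transfer of two hydrogens from a cyclohexadiene to an alkyne, drawn as one step.

What gives up the hydrogens? That is `[CH:13]1=[CH:8][C:4](c2ccccn2)=[CH:10][CH2:3][CH2:12]1`, a six-membered carbon ring. C4 carries a pyridine ring, bonded through the carbon next to the pyridine nitrogen. The carbon ring has double bonds between C4 and C10 and between C13 and C8. C3 and C12 are neighbouring saturated ring carbons, each bearing two hydrogens: H3 is one of the pair on C3, and H12 is one of the pair on C12.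

What takes them up? That is the alkyne `[CH:2]#[C:1]Cl`, with a triple bond between C1 and C2. C1 bears the chlorine, and C2 bears one hydrogen.

Which hydrogen goes to which carbon? H3 passes from C3 to C2: H3-C3 breaks and H3-C2 forms. H12 passes from C12 to C1: C12-H12 breaks and H12-C1 forms.

What becomes of the bonds between the carbons? C3-C12 rises to a double bond in the ring, and C2-C1 drops to a double bond.

What is new in the products? In `[cH:12]1[cH:13][cH:8][c:4](-c2ccccn2)[cH:10][cH:3]1` the new ring is a benzene ring, in which C3 and C12 each bear one hydrogen. In `[CH2:2]=[CH:1]Cl` C1 bears the chlorine and the former H12, and C2 bears the former H3 and the hydrogen it brought.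

In this class two molecules meet at the saddle point; its barriers here are measured from the separated molecules, at B3LYP-D3(BJ)/def2-SVP, on that level's own geometries and harmonic frequencies, each gas ideal at 1 atm, 298.15 K. A free energy of activation holds more than the electronic barrier: the changes in zero-point energy and thermal enthalpy, and the entropy change times minus the temperature. The correction of +7.6 kcal/mol carries this step's electronic barrier, 21.7 kcal/mol, to the barrier in free energy, 29.3 kcal/mol. Two molecules become one unit at the saddle point, so free motion turns into vibration: the entropy term alone comes to +11.0 kcal/mol. The median of the corrections over 46 counted steps of this class is +7.6 kcal/mol; between +7.1 kcal/mol and +9.1 kcal/mol lie four of five; the step told here lies inside that range. The electronic barrier of a further step, raised by 7.6 kcal/mol, estimates the barrier in free energy; the margin, 1.5 kcal/mol, was enough for at least four in five counted steps. Applied here the rule yields 29.3 kcal/mol, the calculation 29.3 kcal/mol; that leaves 0.0 kcal/mol, which is inside the margin. With the geometries unchanged, a better level, ωB97M-V/def2-TZVP, gives this step an electronic barrier of 32.9 kcal/mol.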